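`COC(=O)Oc1c[c:6]2c(cc1F)[c:1]([C:3](=[O:9])[O-:8])[n:10][o:4]2`

Two bonds have to be broken, C3-C1 and N10-O4, and the drawing marks none as made: `COC(=O)Oc1c[c:6]2c(cc1F)[c:1]([C:3](=[O:9])[O-:8])[n:10][o:4]2>>COC(=O)Oc1c[c:6]([O-:4])c([C:1]#[N:10])cc1F.[C:3](=[O:9])=[O:8]`. The reactant `COC(=O)Oc1c[c:6]2[o:4][n:10][c:1]([C:3](=[O:9])[O-:8])c2cc1F` is a fused bicycle, in which a five-membered ring shares an edge with a six-membered ring. N10 and O4 are neighbours in the ring that holds the heteroatoms, with N10 bonded to C1 and O4 bonded to C6. C1 carries the carboxylate group, whose carbon is C3; O9 is drawn double to C3, and O8 bears the formal negative charge. The fluorine atom and the carbonate group on the six-membered ring are drawn alike on both sides.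

On the other side of the arrow stand `COC(=O)Oc1c[c:6]([O-:4])c([C:1]#[N:10])cc1F` and `[O:9]=[C:3]=[O:8]`, a molecule with a single six-membered ring and carbon dioxide. C1 is now the carbon of the cyano group, with N10 as its nitrogen, and C1-N10 is drawn as a triple bond. O4 remains on C6 and bears the formal negative charge. C3 stands between O8 and O9, and O8-C3 rises to a double bond. Up to this point, everything is read from the drawing.

The step drawn here, read from left to right, is a Kemp decarboxylation, in which a 1,2-benzisoxazole-3-carboxylate loses carbon dioxide as the N-O bond breaks, drawn as one step.

For the calculation, two conventions apply throughout. By bond order is meant the Wiberg bond order in the IAO basis. The level is B3LYP-D3(BJ)/ma-def2-SVP (with p functions on hydrogen) in a conductor-like polarizable continuum model of acetonitrile, the energies are given in electronic energy and a barrier is counted from the minimum at the reactant end of the path, unless something else is named; the geometries were optimised in that medium too.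

Near the start of the stretch, the atoms to look at are those of C3-C1 and N10-O4. At 1% of the stretch of the path in which the bonds change, the electronic energy at B3LYP-D3(BJ)/ma-def2-SVP (with p functions on hydrogen) in a conductor-like polarizable continuum model of acetonitrile is 4.0 kcal/mol above the minimum at the reactant end of the path, with C3-C1 at 1.56 Å (bond order 0.87), N10-O4 at 1.46 Å (0.98).

Where does the transition state for the breaking of C3-C1 and N10-O4 lie? The transition state lies at 55% of the stretch of the path in which the bonds change. How is that transition state to be graded, with C3-C1 and N10-O4 in view? Judged by how far the bond changes have come at the transition state, 55% on average (under 40% early, over 60% late), the transition state is central; the per cent of the stretch says where it lies on the way, which is another measure.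

How high does the transition state for the breaking of C3-C1 and N10-O4 stand? The calculation finds a barrier that comes to 20.3 kcal/mol in electronic energy above the minimum at the reactant end of the path at B3LYP-D3(BJ)/ma-def2-SVP (with p functions on hydrogen) in a conductor-like polarizable continuum model of acetonitrile. Beside it stands a barrier that comes to 28.1 kcal/mol in electronic energy above the minimum at the reactant end of the path at ωB97M-V/def2-TZVP//B3LYP-D3(BJ)/ma-def2-SVP (with p functions on hydrogen) in a conductor-like polarizable continuum model of acetonitrile. The path runs in one stage.

Beyond the transition state, the distances to read are again those of C3-C1 and N10-O4, the atoms C1 and C3 on the one hand and N10 and O4 on the other. At 99% of the stretch of the path in which the bonds change, the electronic energy at B3LYP-D3(BJ)/ma-def2-SVP (with p functions on hydrogen) in a conductor-like polarizable continuum model of acetonitrile is 3.9 kcal/mol above the minimum at the reactant end of the path, with C3-C1 at 2.28 Å (bond order 0.07), N10-O4 at 2.49 Å (0.05). The point at 99% of that stretch is not the path's end: its energy stands 28.4 kcal/mol above the minimum at the product end of the path. The step as a whole comes to a reaction energy of -24.5 kcal/mol in electronic energy between the minima at the two ends of the path at B3LYP-D3(BJ)/ma-def2-SVP (with p functions on hydrogen) in a conductor-like polarizable continuum model of acetonitrile.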